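Question: for the fragmentation `N[NH:6][N:7](O)[CH2:4][CH:9]=O>>O[N:7]=[CH2:4].N[NH:6][CH:9]=O`, how high is the barrier at each of the levels applied to the same set of structures, and by how much does each differ from the level that produced those structures?

Answer. Start with the bonds. N6-C9 forms. C4-C9 breaks, and N7-N6 breaks. C4-N7, drawn single in the reactant, rises to a double bond in the product. In the reactant `N[NH:6][N:7](O)[CH2:4][CH:9]=O`, N7 carries the hydroxyl group and is joined to N6 on one side and to the methylene carbon C4 on the other. C4 in turn holds the aldehyde carbon C9. The step therefore hands C9 over from C4 to N6 and releases the remaining fragment, giving `O[N:7]=[CH2:4]` and `N[NH:6][CH:9]=O`. At the saddle point the reacting atoms N6, N7, C4 and C9 form a ring of four atoms.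

The saddle point and the minima on both sides were optimised at B3LYP-D3(BJ)/def2-SVP, and every other level is a single point on those structures. Two things are open. How high is the climb to this four-membered arrangement? How does the reaction energy come out at each level?

One convention is needed for the energies: unless something else is named, an energy here is an electronic energy at B3LYP-D3(BJ)/def2-SVP in the gas phase, and a barrier is counted from the minimum at the reactant end of the path.

For the barriers, keeping the structures of the saddle point and of the minima on both sides as B3LYP-D3(BJ)/def2-SVP gave them, the barrier in electronic energy above the minimum at the reactant end of the path in the gas phase is 47.6 kcal/mol at B3LYP-D3(BJ)/def2-SVP, 48.5 kcal/mol at B3LYP/def2-SVP, 58.2 kcal/mol at M06-2X/def2-TZVP and 56.9 kcal/mol at ωB97M-V/def2-TZVP.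

Now the reaction energies, in the same order of levels. The geometry's own level yields a reaction energy of -30.3 kcal/mol in electronic energy between the minima at the two ends of the path at B3LYP-D3(BJ)/def2-SVP in the gas phase. With the dispersion term left out, the result is a reaction energy of -31.8 kcal/mol in electronic energy between the minima at the two ends of the path at B3LYP/def2-SVP//B3LYP-D3(BJ)/def2-SVP in the gas phase. The third level returns a reaction energy of -25.2 kcal/mol in electronic energy between the minima at the two ends of the path at M06-2X/def2-TZVP//B3LYP-D3(BJ)/def2-SVP in the gas phase. The fourth level has a reaction energy of -25.2 kcal/mol in electronic energy between the minima at the two ends of the path at ωB97M-V/def2-TZVP//B3LYP-D3(BJ)/def2-SVP in the gas phase.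

There remain the shifts of the barrier, each level taken in turn. Set against B3LYP-D3(BJ)/def2-SVP, B3LYP/def2-SVP//B3LYP-D3(BJ)/def2-SVP moves the barrier, counted from the minimum at the reactant end of the path, by 0.8 kcal/mol, which counts as about the same, both in electronic energy in the gas phase. Set against B3LYP-D3(BJ)/def2-SVP, M06-2X/def2-TZVP//B3LYP-D3(BJ)/def2-SVP raises the barrier, counted from the minimum at the reactant end of the path, by 10.5 kcal/mol, both in electronic energy in the gas phase. Set against B3LYP-D3(BJ)/def2-SVP, ωB97M-V/def2-TZVP//B3LYP-D3(BJ)/def2-SVP raises the barrier, counted from the minimum at the reactant end of the path, by 9.2 kcal/mol, both in electronic energy in the gas phase.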